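`[N-:5]=[N+:6]=[O:7].C/[CH:8]=[CH:4]\C1CCCC1>>C[C@@H:8]1[N:5]=[N:6][O:7][C@@H:4]1C1CCCC1`

`[N-:5]=[N+:6]=[O:7].C/[CH:8]=[CH:4]\CC#N>>C[C@@H:8]1[N:5]=[N:6][O:7][C@@H:4]1CC#N`

The two reactions shown share their class: either one, taken from left to right as drawn, is a 1,3-dipolar cycloaddition of nitrous oxide to an alkene.

The single change between the two structures is the group on C4: a cyclopentyl ring in the cyclopentyl member, a cyanomethyl group in the cyanomethyl member. On the left-hand side of each reaction stand two separate molecules: the three-atom chain N5, N6, O7, and an alkene with a cis double bond between C4 and C8, where C8 bears a methyl group. On the right-hand side stands one molecule, with a five-membered ring made up of C4, C8, N5, N6 and O7. The right-hand side has two bonds that the left-hand side lacks, O7-C4 and N5-C8. No pair of atoms is left without a bond: C4-C8 drops to a single bond, and O7-N6 drops to a single bond. The changed group sits directly on C4, an atom whose bonds change. On the left-hand side, C4 is a carbon of the double bond; on the right-hand side, it is the ring carbon joined to O7 and C8. The cyclopentyl ring is attached to C4 through one of its own carbons. In the cyanomethyl member, a methylene carbon is attached to C4, and the cyano group stands on that methylene, two bonds from C4.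

Gas phase and electronic energy are common to the four reaction energies; the structures of reactants and products were optimised once, at B3LYP-D3(BJ)/def2-SVP, and both levels use them; one definition serves both members: right-hand side less left-hand side, taken between the separate, relaxed molecules of the two sides; a difference of 1.0 kcal/mol or less is too close to call; above that, the lower reaction energy is the more negative or less positive one.

The cyclopentyl member has a reaction energy of -10.0 kcal/mol at B3LYP-D3(BJ)/def2-SVP, the cyanomethyl member one of -8.9 kcal/mol: the cyclopentyl member is lower in reaction energy by 1.1 kcal/mol.

Taken at ωB97M-V/def2-TZVP, the reaction energy is -14.7 kcal/mol in the cyclopentyl member's case and -13.6 kcal/mol in the cyanomethyl member's; the cyclopentyl member's reaction energy is the lower of the two, by 1.1 kcal/mol.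

Subtracting the cyclopentyl member's reaction energy from the cyanomethyl member's gives the energy of a formal exchange: the cyanomethyl member's reaction forwards, the cyclopentyl member's backwards.

The step from B3LYP-D3(BJ)/def2-SVP to ωB97M-V/def2-TZVP changes the reaction energy of the cyclopentyl member by -4.7 kcal/mol and that of the cyanomethyl member by -4.7 kcal/mol; the difference is +1.1 kcal/mol both times: unchanged to the tenth.

For this class the count runs over 245 pairs, which draw on 216 reactions: by size, reaction energies shift by 4.7 kcal/mol in the median and differences change by 0.6 kcal/mol; eight in ten differences change by no more than 1.0 kcal/mol; a lower member is named at B3LYP-D3(BJ)/def2-SVP in 179 pairs; at ωB97M-V/def2-TZVP that member stays lower in 163, gives way in none, and the call is too close in 16; this pair is one of the pairs counted for the class.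

Given a further pair from this class, estimate the difference at ωB97M-V/def2-TZVP by the one at B3LYP-D3(BJ)/def2-SVP; eight times out of ten the two lie within 1.0 kcal/mol; in 163 of the 179 ranked pairs the lower member stays the same; single reaction energies are shifted at least twice as much, 4.7 kcal/mol against 0.6 kcal/mol in the median; the 1.0 kcal/mol reflects how the differences scatter, not how accurate either level is.

In this pair the difference is the same to the tenth at both settings, within the rule's 1.0 kcal/mol; and the cyclopentyl member keeps the lower reaction energy from B3LYP-D3(BJ)/def2-SVP to ωB97M-V/def2-TZVP.

How often such an estimate holds was counted on some computed cases of the class; for further cases it may hold less often.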